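`[H]/N=[CH:8]/[O:1][CH2:5][NH2:9]>>[O:1]=[CH2:5].[H]/N=[CH:8]/[NH2:9]` is the first reaction, and `C=C[N:6]([NH:2][C:4](N)=[CH2:11])[CH3:3]>>C=C[N:6]=[CH2:3].[H]/[N:2]=[C:4](\N)[CH3:11]` is the second reaction. Of the first reaction, which splits an aminomethyl imidate into formaldehyde and formamidine, and the second reaction, which cleaves a nitrogen-nitrogen bond and moves a hydrogen to give an imine and acetamidine, which has the higher barrier, in electronic energy and in free energy alike, and how far apart do the two lie in each?

The first reaction starts from one open-chain molecule of five heavy atoms. Its chain runs from an imine nitrogen, which carries one hydrogen, to the carbon C8, on to the oxygen O1, then to the methylene carbon C5, and ends at the amino nitrogen N9. C8 bears the imine nitrogen, one hydrogen and O1. C5 bears two hydrogens, O1 and N9, and this one carbon thus holds both an oxygen and a nitrogen. N9 is a primary amino group with two hydrogens. Counting along the chain gives six bonds to hydrogen: one on the imine nitrogen, one on C8, two on C5 and two on N9.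

Two bonds of this chain are lost. C8-O1 breaks and C5-N9 breaks, while N9-C8 forms in the same step. N9 thereby moves from C5 to C8. C5-O1 rises to a double bond. The atoms O1, C5, N9 and C8 are the reacting atoms, and at the transition state they form a ring of four atoms. O1 and C5 leave with their two hydrogens as formaldehyde, `[CH2:5]=[O:1]`. C8 keeps its hydrogen and its imine nitrogen and takes N9 in place of O1, which gives formamidine, `[H]/N=[CH:8]/[NH2:9]`. At the end there is a carbon-oxygen double bond and a carbon bearing two nitrogens, and the link through oxygen between the two carbons is gone. The imine double bond at C8 stands on both sides of the drawing. Every hydrogen stays on the atom that carried it, and all six bonds to hydrogen of the reactant stand again in the two products.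

The second reaction also starts from one open-chain molecule, here of eight heavy atoms. The molecule is a hydrazine: its centre is the nitrogen-nitrogen single bond N2-N6. N6 bears a vinyl group, a methyl group with the carbon C3, one of whose hydrogens is H3, and N2. N2 carries one hydrogen and is joined to C4. C4 bears an amino group and a double bond to the methylene carbon C11. Counting around the molecule gives eleven bonds to hydrogen: three on the vinyl group, three on C3, one on N2, two on the amino group and two on C11.

Here H3-C3 breaks and C11-H3 forms, and H3 thereby passes from the methyl carbon C3 to the methylene carbon C11. N2-N6 breaks in the same step. Three other bonds change their order as drawn: C3-N6 rises to a double bond, C4-N2 rises to a double bond, and C11-C4 drops to a single bond. The atoms H3, C3, N6, N2, C4 and C11 are the reacting atoms, and at the transition state they form a ring of six atoms. N6 leaves with C3 and the vinyl group as the imine `C=C[N:6]=[CH2:3]`, with the vinyl group on the nitrogen of a new carbon-nitrogen double bond. The remaining atoms make acetamidine, `[H]/[N:2]=[C:4](/[CH3:11])N`: C11 is now a methyl carbon with the former H3 as its third hydrogen, N2 is an imine nitrogen that keeps its hydrogen, and C4 bears two nitrogens. The vinyl group and the amino group pass through unchanged. Eleven bonds to hydrogen stand at the end, five in the imine and six in acetamidine, and one of the eleven is new.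

Read side by side, the two drawings share several features. Each reaction has one bond that forms and two that break. Each gives a molecule in which one carbon bears an imine nitrogen and an amino nitrogen, and each gives a partner molecule with a new double bond from carbon to a heteroatom. The differences lie in what travels. In the first reaction a nitrogen passes from one carbon to another, and the bond that forms joins carbon to nitrogen. In the second reaction a hydrogen passes from one carbon to another, and the bond that forms joins carbon to hydrogen. The first reaction has an oxygen in its chain, and the second has a nitrogen-nitrogen bond in its chain. Set against each other as drawn, in the second reaction a hydrogen is among the atoms whose bonds form or break, in the first reaction none is; both start from one molecule and end as more than one; the two are paired because their electronic barriers lie within 5.0 kcal/mol, their heavy atoms within three, they share no molecule and are not of one class.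

The level is ωB97M-V/def2-TZVP on geometries from B3LYP-D3(BJ)/def2-SVP in the gas phase throughout; each barrier is counted from the minimum at the reactant end of the path. A frequency calculation at B3LYP-D3(BJ)/def2-SVP gives the zero-point and thermal terms; the temperature is 298.15 K. The barrier of the first reaction, kind by kind, in kcal/mol: 49.5 (electronic energy), 48.4 (with zero-point energy), 47.7 (enthalpy), 49.4 (free energy, harmonic, 1 atm), 49.3 (free energy, low modes after Grimme, 1 M). For the second reaction, in kcal/mol: 47.4 in electronic energy, 44.1 with zero-point energy, 43.7 as an enthalpy, 44.7 as a free energy (harmonic, 1 atm), 44.6 as a free energy (low modes after Grimme, 1 M). From 1 atm to 1 M neither free-energy barrier moves: in each reaction one species becomes one saddle point. The low modes' treatment after Grimme moves the first reaction's barrier by about -0.1 and the second's by about -0.2 kcal/mol in the last step, apart from the standard state.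

The first reaction's barrier is the higher in both: by 2.1 kcal/mol in electronic energy and by 4.7 kcal/mol in free energy (low modes after Grimme, 1 M), a gap wider by 2.6 kcal/mol. Zero-point energy gives +2.2, the step to enthalpy -0.3, the step to free energy +0.7 and the last step 0.0 kcal/mol to the first reaction's barrier less the second's: in sum +2.6 kcal/mol, from +2.1 kcal/mol in electronic energy to +4.7 kcal/mol in free energy (low modes after Grimme, 1 M); a plus raises the first reaction's barrier against the second's. No other step moves the gap as far as zero-point energy does; that step leads in 81 of every 100 pairs of this kind (a hydrogen at the changing bonds in one reaction alone; both from one molecule to more than one) drawn as this one is, computed alike, in which one step leads at all. With zero-point energy the second reaction's barrier changes by -3.3 and the first reaction's by -1.1 kcal/mol: the lower step, by 2.2 kcal/mol, is the second reaction's.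

H3-C3 is a bond of the methyl group on N6 in the drawn reactant. The first reaction has six modes above 2,500 cm-1 in the reactant and six at the saddle point; the second has eleven and ten; in both the first count equals the number of bonds to hydrogen atoms; H3-C3, the one bond to hydrogen that breaks in the second reaction, stands beside one such mode that is missing at its saddle point; the first reaction has no bond to hydrogen that breaks and keeps every such mode. For the stretches of the bonds to hydrogen and for everything else, the modes above 2,500 cm-1 move the first reaction's barrier by -0.5 and the second's by -4.6 kcal/mol: the second reaction's part is the lower by 4.1 kcal/mol; all other modes together move the first's by -0.6 and the second's by +1.3 kcal/mol. Back in the drawing of the second reaction, H3 travels from C3 to C11 within the ring of six reacting atoms. In this pair, as in 82 of 100 of its kind, the lower zero-point step is that of the reaction with a hydrogen among the atoms whose bonds form or break; here every pair of the kind is counted, whichever step leads, and only the two zero-point steps are compared. Stretches of bonds to hydrogen make up the modes above 2,500 cm-1; the second reaction's saddle point has one such stretch fewer than the reactant, that of the bond to hydrogen that breaks, and that stretch's zero-point energy comes off the barrier; the modes above 2,500 cm-1 put 4.1 kcal/mol between the two zero-point steps, and all other modes together take back 1.9 kcal/mol of it.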